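The two reactions as drawn are `C[SiH:3](C)[CH2:7][C:2](C=O)=[O:8]>>C[SiH:3](C)[O:8][C:2](C=O)=[CH2:7]` for the formyl member and `C[SiH:3](C)[CH2:7][CH:2]=[O:8]>>C[SiH:3](C)[O:8][CH:2]=[CH2:7]` for the hydrogen member. Taken from left to right as drawn, the one reaction is a 1,3-shift of a silyl group from carbon to oxygen and so is the other.

The single change between the two structures is the group on C2: a formyl group in the formyl member, a hydrogen atom in the hydrogen member. On the left-hand side the formyl member has a ketone and the hydrogen member an aldehyde, each with a dimethylsilyl group on the methylene carbon C7, joined through Si3. On the right-hand side each has a silyl enol ether, with that silyl group on O8 and C7 as a terminal methylene end. For both reactions, Si3-O8 forms and Si3-C7 breaks; C7-C2 rises to a double bond, and C2-O8 drops to a single bond. On both sides of both reactions the changed group stands directly on C2, one of the atoms whose bonds change.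

The four reaction energies are electronic energies, computed at B3LYP-D3(BJ)/def2-SVP; one definition serves both members: right-hand side less left-hand side, taken between the reactant and the product, each at its lowest located minimum; the four numbers rest on the structures optimised in the gas phase; two reaction energies within 1.0 kcal/mol of each other are too close to call; otherwise the more negative one is named as the lower. The reaction energies in the gas phase are -14.5 kcal/mol (the formyl member) and -9.5 kcal/mol (the hydrogen member); the two differ by 5.0 kcal/mol, with the formyl member the lower. The formyl member's reaction energy in a conductor-like polarizable continuum model of toluene amounts to -13.7 kcal/mol, the hydrogen member's to -8.5 kcal/mol, so that the formyl member lies 5.2 kcal/mol lower. On paper, the hydrogen member's reaction forwards and the formyl member's backwards add up to an exchange, whose energy is the hydrogen member's reaction energy less the formyl member's. From the gas phase to the conductor-like model of toluene, +0.8 kcal/mol is the shift of the formyl member's reaction energy and +1.0 kcal/mol that of the hydrogen member's; the difference was +5.0 kcal/mol and becomes +5.2 kcal/mol: a change of 0.2 kcal/mol. From 185 reactions of this class 196 pairs were formed and counted: a reaction energy shifts by 1.0 kcal/mol in the median, a difference by 0.2 kcal/mol (sizes only); eight in ten differences change by 0.4 kcal/mol at most; 145 pairs can be ranked in the gas phase, and in the conductor-like model of toluene the ranking is unchanged in 143, reversed in none and lost, as too close, in 2; this pair is part of that count. If a further pair from the class is to be judged, the difference in the gas phase is kept as the estimate in the conductor-like model of toluene, with 0.4 kcal/mol either way covering eight cases out of ten; in 143 of the 145 ranked pairs the lower member stays the same; the 0.2 kcal/mol of a difference compares with 1.0 kcal/mol for a reaction energy on its own: at least double; whether the continuum model is right in itself, these counts do not say. For this pair the rule is off by 0.2 kcal/mol, a miss within the 0.4 kcal/mol that covers eight pairs in ten; and the formyl member keeps the lower reaction energy from the gas phase to the conductor-like model of toluene.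

How often such an estimate holds was counted on some computed cases of the class; for further cases it may hold less often.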